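`CC(=O)[N-:9][N+:8](C)=[CH2:1].C[C:3]#[CH:4]>>CC(=O)[N:9]1[N:8](C)[CH2:1][C:3](C)=[CH:4]1`

`CC(=O)[N-:9][N+:8](C)=[CH2:1].CCO[C:3]#[CH:4]>>CCO[C:3]1=[CH:4][N:9](C(C)=O)[N:8](C)[CH2:1]1`

The two reactions shown share their class: either one, taken from left to right as drawn, is a 1,3-dipolar cycloaddition of an azomethine imine to an alkyne.

The two structures differ at C3 alone: the methyl member has a methyl group there, the ethoxy member an ethoxy group. On the left-hand side of each reaction stand two separate molecules. One is the azomethine imine: a methylene end, C1, double-bonded to N8, which bears the positive charge, and N9, which bears the negative charge and an acetyl group. The other is a terminal alkyne, C3 triple-bonded to C4, with a hydrogen on C4. On the right-hand side stands one molecule, a five-membered ring of three carbons and two nitrogens, and it carries no formal charges. Two new bonds are there that the left-hand side lacks: C1-C3 forms and N9-C4 forms. No bond is gone entirely: C1-N8 drops to a single bond, and C3-C4, triple on the left, is a double bond on the right. The changed group is bonded directly to C3, an atom whose bonds change, on both sides: on the left to an alkyne carbon, on the right to a ring carbon that carries the new bond to C1 and the double bond to C4. In the ethoxy member an oxygen is the atom on C3 and the ethyl part stands on that oxygen, one atom away from C3; in the methyl member a carbon is the atom on C3.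

Both reaction energies are defined alike: the difference between the separate, relaxed molecules of the two sides, with the left-hand side subtracted; the structures of reactants and products were optimised once, at B3LYP-D3(BJ)/def2-SVP, and their harmonic frequencies come from that level too; which member has the lower, that is the more negative, reaction energy is said only for differences above 1.0 kcal/mol; what is compared throughout is the reaction energy at B3LYP-D3(BJ)/def2-SVP in the gas phase; in the free energies the temperature is 298.15 K and each molecule is an ideal gas at 1 atm; both reactions join two molecules into one; the entropy lost with the free motion of two molecules enters only the free energy, with a plus sign. For the reaction energy in electronic energy the calculation returns -63.5 kcal/mol for the methyl member and -71.2 kcal/mol for the ethoxy member; the ethoxy member's reaction energy is the lower of the two, by 7.7 kcal/mol. The methyl member has a reaction energy of -46.3 kcal/mol in free energy, the ethoxy member one of -52.9 kcal/mol, so that the ethoxy member lies 6.6 kcal/mol lower. Subtracting the methyl member's reaction energy from the ethoxy member's gives the energy of a formal exchange: the ethoxy member's reaction forwards, the methyl member's backwards. The shifts from electronic energy to free energy are +17.2 kcal/mol (the methyl member) and +18.3 kcal/mol (the ethoxy member); the difference between the two changes by 1.1 kcal/mol, from -7.7 kcal/mol to -6.6 kcal/mol. For 79 pairs from 92 reactions of the class, by size, reaction energies shift by 17.6 kcal/mol in the median and differences change by 0.7 kcal/mol; eight in ten differences change by no more than 1.1 kcal/mol; of 55 pairs with a lower member in electronic energy, that member is still the lower in free energy in 54, the other one in none, and the call is too close in 1; that count includes this pair. For one more pair from the class, the difference in free energy can be put equal to the one in electronic energy, a rule that is off by 1.1 kcal/mol or less eight times out of ten; the lower member stays the lower in 54 of 55 pairs that can be ranked; one reaction energy alone shifts by 17.6 kcal/mol in the median, at least double the 0.7 kcal/mol of a difference; the counts compare one setting with the other and give no verdict on the harmonic treatment. This pair: a change of 1.1 kcal/mol in the difference, within the 1.1 kcal/mol that covers eight pairs in ten; in electronic energy as in free energy, the lower reaction energy belongs to the ethoxy member.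

How often such an estimate holds was counted on some computed cases of the class; for further cases it may hold less often.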